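Let us begin with what the forecaster could see, and what it could not. Picture a model handed the structures, the bonds that change, the level and the medium, and nothing else: no energy, no length, no number of the calculation at all.

Here is the step as drawn: `C[CH:2]([N:5](O)[CH:7](N)[NH2:3])[CH3:1]>>[H]/[N:3]=[CH:7]\N.C/[CH:2]=[N:5]\O.[CH4:1]`.

Read it with me. One molecule goes in and three come out. C2 carries two methyl groups, one of them C1, and it is joined to N5. N5 carries a hydroxyl group and is joined in turn to C7. C7 bears an amino group and also N3, whose hydrogen H3 is the atom that moves. On the right you find three molecules: one holds C7 and N3, one holds C2 and N5, and the third is methane, made of C1 and H3.

Which bonds must change? C1-H3 forms. N3-H3, C7-N5 and C2-C1 break. C7-N3 rises to a double bond, and C2-N5 rises to a double bond. So one bond forms and three break, and C1, C2, N5, C7, N3 and H3 make up a ring of six atoms at the transition state.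

What would you make of that? The forecaster reasoned that a methyl carbon was a very poor hydrogen acceptor. It thought that a carbon-carbon single bond was strong and unpolarised. The forecaster expected this path to be more demanding than an ordinary retro-ene step, and it guessed a barrier above those of typical group transfers.

And the geometry? The forecaster argued that the driving force lay in forming the two new double bonds. It inferred that the C7-N5 bond would have to be largely gone at the transition state. N3-H3 should be stretched but unbroken, with the hydrogen closer to nitrogen than to the accepting carbon. The forecaster pictured the carbon-carbon bond elongated as well and the hydrogen midway in its transfer. It concluded that the transition state would be central.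

Now to the calculation. Energies are given in electronic energy at ωB97M-V/def2-TZVP//B3LYP-D3(BJ)/def2-SVP in the gas phase, unless something else is named, and a barrier is counted from the minimum at the reactant end of the path. How high is the climb? With the saddle point and the minima on both sides kept as optimised at B3LYP-D3(BJ)/def2-SVP, the barrier in electronic energy above the minimum at the reactant end of the path in the gas phase comes to 69.7 kcal/mol at B3LYP-D3(BJ)/def2-SVP, 79.0 kcal/mol at M06-2X/def2-TZVP and 79.3 kcal/mol at ωB97M-V/def2-TZVP. The blind forecast of 68.0 kcal/mol for the barrier in electronic energy above the minimum at the reactant end of the path at ωB97M-V/def2-TZVP//B3LYP-D3(BJ)/def2-SVP in the gas phase lies 11.3 kcal/mol under the calculated value.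

And the other end of the path? The calculation reports a reaction energy in electronic energy between the minima at the two ends of the path at ωB97M-V/def2-TZVP//B3LYP-D3(BJ)/def2-SVP in the gas phase that comes to 8.4 kcal/mol.

The saddle point itself carries a single imaginary frequency of 623i cm-1. Which atoms move in that mode? Of the stretching of the four forming and breaking bonds in the imaginary mode, C1-H3 makes up 50%, and of the stretching of the four forming and breaking bonds in the imaginary mode, N3-H3 makes up 29%.

Now take the bonds one at a time, and begin with the bond the hydrogen leaves. The optimised structures have N3-H3 at 1.02 Å at the reactant end of the path and N3-H3 at 1.13 Å at the transition state. The forecast of 1.35 Å for N3-H3 is 0.22 Å longer than the calculated value.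

Then comes the bond between the two central fragments. Here the calculation has C7-N5 at 1.48 Å at the reactant end of the path and C7-N5 at 2.16 Å at the transition state. For this stretch, the forecast of 2.05 Å for C7-N5 is 0.11 Å shorter than the calculated value and counts as a hit.

What of the other two? The carbon-carbon bond to the departing methyl group comes out with C2-C1 at 1.54 Å at the reactant end of the path and C2-C1 at 2.37 Å at the transition state. On the methane side, the computed structures give C1-H3 at 1.62 Å and C1-H3 at 1.10 Å at the product end of the path.

How far has each bond come at the saddle point? The charges are IAO charges and the bond orders are of Wiberg's kind, in the IAO basis, at B3LYP-D3(BJ)/def2-SVP. Start with the atoms that exchange the hydrogen. The nitrogen that gives up H3 has -0.55 e on N3 at the reactant end of the path and -0.44 e on N3 at the transition state. The accepting carbon has -0.40 e on C1 at the reactant end of the path and -0.67 e on C1 at the transition state.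

Now the bond orders. The saddle point shows a bond order of 0.25 for C1-H3, a bond order of 0.64 for N3-H3 and a bond order of 0.26 for C7-N5. Beside these stand a bond order of 0.34 for C2-C1, a bond order of 1.41 for C7-N3 and a bond order of 1.54 for C2-N5.

How does the path run? The path runs in one stage. In its sequence, along the path C7-N5 changes before N3-H3, and along the path C2-C1 changes before N3-H3. Along the path N3-H3 and C1-H3 change together.

Now put each bond on a scale from one end of the path to the other. C7-N5 stands at 72% of its change in bond order at the transition state, and C2-C1 stands at 66% of its change in bond order. C1-H3 stands at 26% of its change in bond order, and N3-H3 stands at 31% of its change in bond order. On average the four forming and breaking bonds stand at 49% of their change in bond order. What does that make of the transition state as a whole? The blind forecast that the transition state would be central holds: this is a central transition state.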